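Two bonds have to break in `COC(=O)c1ccc([C@@H:6]2[CH:4]=[CH:5][CH2:1][S@:8](=O)[O:9]2)cc1>>COC(=O)c1ccc(/[CH:6]=[CH:4]\[CH:5]=[CH2:1])cc1.O=[S:8]=[O:9]`: C1-S8 and C6-O9. No pair of atoms that is unbonded on the left is bonded on the right, and what has to be made is new double bonds.

The step drawn here, read from left to right, is a retro-hetero-Diels-Alder loss of sulfur dioxide from a sultine to a diene.

What is the reactant? It is `COC(=O)c1ccc([C@@H:6]2[CH:4]=[CH:5][CH2:1][S@:8](=O)[O:9]2)cc1`, a six-membered ring of four carbons, one sulfur and one oxygen. Going round the ring, the atoms are C6, C4, C5, C1, S8 and O9. The one double bond of the ring joins C4 and C5, and each of these two carbons bears one hydrogen.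

What sits at the other reacting atoms? C1 is a methylene carbon, bonded to C5 and S8. S8 bears, besides C1 and O9, a doubly bonded oxygen that carries no label. C6 bears one hydrogen and a benzene ring, and that ring holds a methyl ester group para to C6. Both C6 and S8 are drawn as stereocentres.

How do the remaining bonds change? C1-C5 rises to a double bond, C4-C6 rises to a double bond, and C5-C4 drops to a single bond. O9-S8 rises to a double bond. At the saddle point the reacting atoms form a ring of six atoms, exo in shape.

What comes out? One product is the diene `[CH2:1]=[CH:5]/[CH:4]=[CH:6]\c1ccc(C(=O)OC)cc1`, which ends in a methylene group at C1 and has its benzene ring and its alkenyl arm cis across C4-C6. The other is `O=[S:8]=[O:9]`, which holds S8, O9 and the unlabelled oxygen.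

Gas phase, electronic energies, barriers from the reactant at its lowest located minimum; the geometries come from B3LYP-D3(BJ)/def2-SVP.

-2.1 kcal/mol: by so much this step's barrier moves from B3LYP/def2-SVP, 22.8 kcal/mol, to B3LYP-D3(BJ)/def2-SVP, 20.7 kcal/mol.

The 82 steps of its class computed alike show -0.5 kcal/mol in the median for that change, eight of ten between -2.0 kcal/mol and +0.2 kcal/mol: this step lies under the lower end of that span.

A small median move, -0.5 kcal/mol: what counts on a next step of this class computed alike is the allowance, 1.5 kcal/mol around the barrier at B3LYP/def2-SVP with the median added: it held in eight of ten or more of these steps.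

For this step the sum is 22.3 kcal/mol and the barrier at B3LYP-D3(BJ)/def2-SVP 20.7 kcal/mol: 1.6 kcal/mol apart, outside the allowance; without the median added the miss is 2.1 kcal/mol; this step is one of the 82 steps counted.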